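`C/[N+:7]([CH2-:3])=[CH:1]/[C:8](C)=O.C[CH:9]=[CH2:4]`

The two reactions differ in one group, the substituent on C9 of the alkene: a methyl group in `C=CC`, a nitro group in `C=C[N+](=O)[O-]`. The other partner, `[CH2-]/[N+](C)=C\C(C)=O`, is identical in both. The methyl member runs as `C/[N+:7]([CH2-:3])=[CH:1]/[C:8](C)=O.C[CH:9]=[CH2:4]>>C[N:7]1[CH2:3][CH2:4][C@H:9](C)[C@H:1]1[C:8](C)=O`, the nitro member as `CC(=O)/[CH:1]=[N+:7](/C)[CH2-:3].O=[N+]([O-])[CH:9]=[CH2:4]>>CC(=O)[C@H:1]1[N:7](C)[CH2:3][CH2:4][C@@H:9]1[N+](=O)[O-]`. C9 is a reacting atom: C1-C9 forms at it, and C3-C4 forms at the other alkene carbon, C4. The varied group stands on an atom that gains a bond. Each product holds a five-membered ring.

Several questions are open at this point. What does the exchange of methyl for nitro do to the barrier? And at the transition state, how far has each new bond come, and how evenly do the two change?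

The barrier comes before the rest. Unless the sentence names something else, read every energy as electronic energy at ωB97M-V/def2-TZVP on geometries from B3LYP-D3(BJ)/def2-SVP in the gas phase and every barrier as measured from the separated molecules. In the calculation, from the methyl member to the nitro member the barrier in electronic energy above the separated molecules at ωB97M-V/def2-TZVP//B3LYP-D3(BJ)/def2-SVP in the gas phase goes down by 11.9 kcal/mol, from 6.7 kcal/mol to -5.2 kcal/mol. The structures were optimised with a second method, and there the barrier in electronic energy above the separated molecules at B3LYP-D3(BJ)/def2-SVP in the gas phase for the methyl member, 2.7 kcal/mol, is higher than that for the nitro member, -11.6 kcal/mol.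

Now to each member's transition state, where the reader can weigh the two structures bond by bond. Here the bond orders are of Wiberg's kind, in the IAO basis, at B3LYP-D3(BJ)/def2-SVP. The bond at the carbon that carries the group is C1-C9, and the inquiry opens with it. How far has it come in each member? The share of its change in bond order that C1-C9 has made at the transition state of the methyl member, 23%, is larger than that at the transition state of the nitro member, 10%. The same question goes to C3-C4, the bond at the unsubstituted alkene carbon. The share of its change in bond order that C3-C4 has made at the transition state of the methyl member, 37%, is larger than that at the transition state of the nitro member, 27%. Which of the two new bonds stands further along in the nitro structure? At the transition state of the nitro member, C3-C4 is further along than C1-C9. How evenly do the two bonds change? The synchronicity at the transition state of the methyl member, 0.77, is larger than that at the transition state of the nitro member, 0.54. And where on the path do these structures lie? The transition state is early in both members.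

Where does the step end? Both members close the ring drawn above, and the computed result is that the reaction energy in electronic energy between the separate, relaxed molecules of the two sides at ωB97M-V/def2-TZVP//B3LYP-D3(BJ)/def2-SVP in the gas phase for the nitro member, -60.0 kcal/mol, is lower than that for the methyl member, -57.3 kcal/mol.

One further quantity brings the two new bonds into a single number. The mean share of their change in bond order that the two forming bonds have made at the transition state of the methyl member, 30%, is larger than that at the transition state of the nitro member, 19%. Does this mean share go along with the barrier here?

In this pair the lower barrier in electronic energy above the separated molecules at ωB97M-V/def2-TZVP//B3LYP-D3(BJ)/def2-SVP in the gas phase goes with the smaller mean share of their change in bond order that the two forming bonds have made at the transition state.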